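Two bonds have to be made in `Cl[C:3]#[N+:8][O-:5].CC(C)N(C)[C:4]#[N:6]>>CC(C)N(C)[c:4]1[o:5][n:8][c:3](Cl)[n:6]1`: C3-N6 and O5-C4. Nothing is drawn as breaking: C3-N8 and N6-C4, both triple on the left, and N8-O5 all stay as ring bonds on the right. There, C3, N6, C4, O5 and N8 make up a five-membered ring. C3 carries a chlorine on both sides, and C4 carries an amino nitrogen with its methyl and isopropyl groups.

As drawn, from left to right, this step is a 1,3-dipolar cycloaddition of a nitrile oxide to a nitrile.

Partner A is `[O-:5][N+:8]#[C:3]Cl`, which bears C3, O5 and N8, and partner B is `CC(C)N(C)[C:4]#[N:6]`, which bears C4 and N6. The ends of partner A are C3 and O5, the ends of partner B are C4 and N6, and C3 meets N6 while O5 meets C4.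

Do the two new bonds arise in a single passage, or does the path pause at an intermediate with only one of them made? The path runs in one stage.

How long are the new bonds at the transition state, and how long do they end up? The optimised structure has lengths of 2.04 Å for C3-N6 and 2.51 Å for O5-C4 at the transition state. The product carries C3-N6 measuring 1.36 Å at the product end of the path and O5-C4 measuring 1.35 Å.

How much bonding do those distances carry? By bond order is meant the Wiberg bond order in the IAO basis, by charge the IAO charge, at B3LYP-D3(BJ)/def2-SVP. In the calculation, the bond order of C3-N6 at the transition state, 0.29, is larger than that of O5-C4, 0.14. C3-N6 has covered 23% of the way to its product bond order at the transition state, and O5-C4 has covered 12% of the way to its product bond order. Along the path O5-C4 lags behind C3-N6.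

N8-O5, C3-N8 and N6-C4 are bonds that the partners bring along. What remains of them at that point? The same structure holds N8-O5 with a bond order of 1.35 at the transition state, C3-N8 with a bond order of 2.08 and N6-C4 with a bond order of 2.47.

Where on the way from the reactants to the product does this structure lie? The two forming bonds have made 17% of their change in bond order on average, and this is an early transition state.

Which partner gives electrons at that point? Partner B has given up 0.06 e of charge at the transition state, and partner A has taken up 0.06 e of charge at the transition state.

How high is the climb to this structure? What follows is enthalpy at ωB97M-V/def2-TZVP on geometries from B3LYP-D3(BJ)/def2-SVP in the gas phase wherever nothing else is named, with each barrier counted from the separated molecules. The calculation gives a 9.3 kcal/mol barrier in enthalpy above the separated molecules at ωB97M-V/def2-TZVP//B3LYP-D3(BJ)/def2-SVP in the gas phase.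

What does it cost to bend each partner into its shape at the saddle point? The electronic distortion energy of partner A at B3LYP-D3(BJ)/def2-SVP in the gas phase, 14.7 kcal/mol, is larger than that of partner B, 3.1 kcal/mol. The 14.7 kcal/mol of electronic energy to distort partner A, the 3.1 kcal/mol of electronic energy to distort partner B and the electronic interaction energy of -12.6 kcal/mol between them add up to the barrier of 5.2 kcal/mol in electronic energy above the separated molecules at B3LYP-D3(BJ)/def2-SVP in the gas phase.

Where does the step end, once the ring has closed? It ends with a reaction energy of -75.4 kcal/mol in enthalpy between the separate, relaxed molecules of the two sides at ωB97M-V/def2-TZVP//B3LYP-D3(BJ)/def2-SVP in the gas phase.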